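Notes to self on this step, `N#Cc1cccc([C@@H:1]([O:9][CH:3]=[CH2:8])[CH:5]=[CH2:2])c1>>N#Cc1cccc(/[CH:1]=[CH:5]/[CH2:2][CH2:8][CH:3]=[O:9])c1`. Start with what sits on the reacting atoms. C1 carries the aryl ring, which has a cyano group in the meta position, and C1 is also bonded to O9 and to the vinyl carbon C5. O9 bears the vinyl group made of C3 and C8. The two ends, C2 and C8, are plain methylene carbons with nothing else on them. As drawn, C8-C2 forms and O9-C1 breaks. C3-O9 rises to a double bond and C1-C5 rises to a double bond, while C8-C3 drops to a single bond and C5-C2 drops to a single bond. The reacting atoms close a ring of six at the transition state, in the chair shape.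

From the structures alone, the forecaster reasoned that the aryl group on C1 would help the departure of O9 by taking up some of the developing charge. It also expected help from the new alkene being conjugated with the arene. The forecaster thought the meta cyano group would weaken this assistance slightly, and it expected no penalty at the unsubstituted ends. The barrier should therefore lie somewhat under that of a simple allyl vinyl ether. For the reaction energy, the forecaster argued that trading a carbon-carbon pi bond for a carbonyl should release a good deal of energy, and that the conjugated trans alkene would add to it.

Convention before any energies: the level is ωB97M-V/def2-TZVP//B3LYP-D3(BJ)/def2-SVP in the gas phase and the energies are given in electronic energy, unless something else is named; a barrier is counted from the reactant at its lowest located minimum. On this footing the saddle point stands for a 30.4 kcal/mol barrier in electronic energy above the reactant at its lowest located minimum at ωB97M-V/def2-TZVP//B3LYP-D3(BJ)/def2-SVP in the gas phase. On the height of the climb: the blind forecast of 25.0 kcal/mol for the barrier in electronic energy above the reactant at its lowest located minimum at ωB97M-V/def2-TZVP//B3LYP-D3(BJ)/def2-SVP in the gas phase came out 5.4 kcal/mol too low. The blind forecast of -20.0 kcal/mol for the reaction energy in electronic energy between the separate, relaxed molecules of the two sides at ωB97M-V/def2-TZVP//B3LYP-D3(BJ)/def2-SVP in the gas phase came out 0.2 kcal/mol too low, which counts as a hit.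

Now the starting point of the count. Taken from the other zero, the same saddle point means a 28.9 kcal/mol barrier in electronic energy above the minimum at the reactant end of the path at ωB97M-V/def2-TZVP//B3LYP-D3(BJ)/def2-SVP in the gas phase.

Then the level of theory, geometries unchanged: keeping the structures of the saddle point and of the minima on both sides as B3LYP-D3(BJ)/def2-SVP gave them, the barrier in electronic energy above the reactant at its lowest located minimum in the gas phase is 24.6 kcal/mol at B3LYP-D3(BJ)/def2-SVP, 23.5 kcal/mol at B3LYP/6-31G(d), 22.3 kcal/mol at B3LYP-D3(BJ)/def2-TZVP, 30.2 kcal/mol at ωB97X-D/def2-TZVP and 30.4 kcal/mol at ωB97M-V/def2-TZVP. As shifts against the geometry's own level, set against B3LYP-D3(BJ)/def2-SVP, B3LYP/6-31G(d)//B3LYP-D3(BJ)/def2-SVP lowers the barrier, counted from the reactant at its lowest located minimum, by 1.2 kcal/mol, both in electronic energy in the gas phase. Going to the other basis, set against B3LYP-D3(BJ)/def2-SVP, B3LYP-D3(BJ)/def2-TZVP//B3LYP-D3(BJ)/def2-SVP lowers the barrier, counted from the reactant at its lowest located minimum, by 2.3 kcal/mol, both in electronic energy in the gas phase. With another functional, set against B3LYP-D3(BJ)/def2-SVP, ωB97X-D/def2-TZVP//B3LYP-D3(BJ)/def2-SVP raises the barrier, counted from the reactant at its lowest located minimum, by 5.5 kcal/mol, both in electronic energy in the gas phase.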